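In `CC[C:9]#[N+:7][CH2-:3].C[C:5](C)=[CH:1]C(F)F>>CC[C:9]1=[N:7][CH2:3][C@H:1](C(F)F)[C:5]1(C)C`, two bonds have to be made, C9-C5 and C3-C1, while the C5-C1 double bond drops to a single bond. The step drawn here, read from left to right, is a 1,3-dipolar cycloaddition of a nitrile ylide to an alkene. The nitrile ylide is `[CH2-:3][N+:7]#[C:9]CC`: C3 is a methylene carbon with a formal negative charge, bonded to N7, which carries a formal positive charge and a triple bond to C9, and C9 bears an ethyl group. The alkene is `C[C:5](C)=[CH:1]C(F)F`, with its double bond between C5 and C1. C5 bears two methyl groups; C1 bears one hydrogen and a difluoromethyl group. The new C9-C5 bond joins the ethyl-bearing carbon of the ylide to the dimethyl carbon of the alkene, and the new C3-C1 bond joins the methylene end to the carbon with the difluoromethyl group. The product `CC[C:9]1=[N:7][CH2:3][C@H:1](C(F)F)[C:5]1(C)C` is neutral and has a new five-membered ring of C9, N7, C3, C1 and C5, with a carbon-nitrogen double bond at C9; C5 is now a quaternary carbon and C1 a stereocentre. Electronic energies in the gas phase, barriers from the separated molecules; both levels on geometries from B3LYP-D3(BJ)/def2-SVP. This step's barrier is 10.6 kcal/mol at B3LYP/def2-SVP and 2.0 kcal/mol at B3LYP-D3(BJ)/def2-SVP: it moves by -8.6 kcal/mol. The median move among 250 steps of its class computed alike is -7.2 kcal/mol; eight of ten are found in the span from -8.7 kcal/mol to -6.1 kcal/mol: this step lies inside that span. For a next step computed alike, put the B3LYP-D3(BJ)/def2-SVP barrier at the B3LYP/def2-SVP barrier plus the class's median, allowance 1.5 kcal/mol: eight of ten or more of the steps counted came within the allowance. This step's own barriers, 10.6 kcal/mol at B3LYP/def2-SVP and 2.0 kcal/mol at B3LYP-D3(BJ)/def2-SVP, differ by 8.6 kcal/mol; with the median added the sum reads 3.4 kcal/mol and misses by 1.4 kcal/mol: within the allowance. This step belongs to the 250 steps counted.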